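`C[N+:8](=[CH2:7])[N-:2]C(=O)C(F)(F)F.CCC[CH:3]=[CH2:5]`

Both reactions share the same dipole, `C[N+:8](=[CH2:7])[N-:2]C(=O)C(F)(F)F`. N8 is its middle atom and carries the formal positive charge and a methyl group. N2 carries the formal negative charge and a trifluoroacetyl group, and C7 is a methylene end joined to N8 by a double bond. Both reactions also share the reacting part of the alkene, a double bond between C3 and the methylene end C5. The reaction, drawn for the propyl member, is `C[N+:8](=[CH2:7])[N-:2]C(=O)C(F)(F)F.CCC[CH:3]=[CH2:5]>>CCC[C@H:3]1[N:2](C(=O)C(F)(F)F)[N:8](C)[CH2:7][CH2:5]1`. Two new bonds form, C7-C5 and N2-C3. As drawn, C7-N8 drops to a single bond and C5-C3 drops to a single bond. The product `CCC[C@@H]1CCN(C)N1C(=O)C(F)(F)F` has a five-membered ring.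

One thing differs, the group on C3. The propyl member uses `[CH2:5]=[CH:3]CCC` and the cyclopropyl member uses `[CH2:5]=[CH:3]C1CC1`. The varied group stands directly on an atom that gains a bond, and C5, the other alkene carbon, is its neighbour. What does this one swap do to the barrier? What happens at the bond that closes on C3, and at the bond that closes on C5? Where does each reaction end?

Energies are given in electronic energy at ωB97M-V/def2-TZVP//B3LYP-D3(BJ)/def2-SVP in the gas phase and a barrier is counted from the separated molecules, unless something else is named. In the calculation, from the cyclopropyl member to the propyl member the barrier in electronic energy above the separated molecules at ωB97M-V/def2-TZVP//B3LYP-D3(BJ)/def2-SVP in the gas phase goes up by 1.5 kcal/mol, from 8.2 kcal/mol to 9.7 kcal/mol.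

Now the transition state of each member. The group stands on C3. The bond to ask about next is N2-C3. The cyclopropyl member has an N2-C3 distance of 2.44 Å at the transition state of the cyclopropyl member, and the propyl member has an N2-C3 distance of 2.41 Å at the transition state of the propyl member.

At the carbon end of the dipole, the new bond runs from C7 to C5. Here the cyclopropyl member shows a C7-C5 distance of 2.14 Å at the transition state of the cyclopropyl member, and the propyl member shows a C7-C5 distance of 2.11 Å at the transition state of the propyl member.

Which of the two new bonds has come further in each member? The bond orders are of Wiberg's kind, in the IAO basis, at B3LYP-D3(BJ)/def2-SVP. At the transition state of the cyclopropyl member, N2-C3 is less advanced than C7-C5. For the other alkene, C7-C5 is further along than N2-C3 at the transition state of the propyl member. Set side by side, the two members are about the same in the share of its change in bond order that C7-C5 has made and the share of its change in bond order that N2-C3 has made, all at the transition state. Along the reaction path, the transition state is early in both members.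

Both paths end in a ring, and the cyclopropyl member's product is `CN1CC[C@H](C2CC2)N1C(=O)C(F)(F)F`. Comparing the two ends, the reaction energy in electronic energy between the separate, relaxed molecules of the two sides at ωB97M-V/def2-TZVP//B3LYP-D3(BJ)/def2-SVP in the gas phase for the cyclopropyl member, -45.9 kcal/mol, is higher than that for the propyl member, -49.0 kcal/mol.

One more look at the barriers: the barrier in electronic energy above the separated molecules at B3LYP-D3(BJ)/def2-SVP in the gas phase for the cyclopropyl member, 1.5 kcal/mol, and that for the propyl member, 2.5 kcal/mol, are about the same.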